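The two bonds to be made in `C/[N+:6]([O-:8])=[CH:4]/C1CC1.C[C:7](C(=O)C(F)(F)F)=[CH2:2]>>C[N:6]1[O:8][C@@:7](C)(C(=O)C(F)(F)F)[CH2:2][C@H:4]1C1CC1` are C4-C2 and O8-C7. No bond breaks as drawn; C4-N6 drops to a single bond, and C2-C7 drops to a single bond. As drawn, from left to right, this step is a 1,3-dipolar cycloaddition of a nitrone to an alkene.

On the one side stands `C/[N+:6]([O-:8])=[CH:4]/C1CC1`: N6 carries a methyl group, a formal positive charge and O8, which has the formal negative charge, and the double bond from N6 runs to C4, the carbon that bears the cyclopropyl ring. On the other side stands `C[C:7](C(=O)C(F)(F)F)=[CH2:2]`: C7 bears a methyl group and the trifluoroacetyl group, and its double bond runs to C2, a methylene end. The new ring in the product `C[N:6]1[O:8][C@@:7](C)(C(=O)C(F)(F)F)[CH2:2][C@H:4]1C1CC1` runs through N6, O8, C7, C2 and C4, and both C7 and C4 are stereocentres as drawn. In that product N6 and O8 are joined by a single bond and neither bears a formal charge. The cyclopropyl ring, the trifluoroacetyl group and both methyl groups stay as drawn on either side.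

This discussion covers one transition state, exo in shape and s-cis at the carbonyl group on C7. The account below concerns that path alone. Two conventions apply throughout. The level is B3LYP-D3(BJ)/def2-SVP in the gas phase, the energies are given in electronic energy and a barrier is counted from the complex of the two partners, unless something else is named. Bond orders are Wiberg bond orders in the IAO basis and charges are IAO charges.

The atoms to watch along the path are C4 with C2 and O8 with C7. 26% of the way along the stretch of the path in which the bonds change, the electronic energy at B3LYP-D3(BJ)/def2-SVP in the gas phase lies 13.3 kcal/mol above the complex of the two partners; C4-C2 measures 2.34 Å (bond order 0.20), O8-C7 measures 2.46 Å (0.11).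

Where does the transition state lie? The transition state is reached at 45% of the stretch of the path in which the bonds change. How high does it stand? At the saddle point the calculation finds a 17.3 kcal/mol barrier at B3LYP-D3(BJ)/def2-SVP in the gas phase, in electronic energy, above the complex of the two partners. Beside it stands a 20.9 kcal/mol barrier at ωB97M-V/def2-TZVP//B3LYP-D3(BJ)/def2-SVP in the gas phase, in electronic energy, above the complex of the two partners. Is this transition state early or late? Early or late is judged here by the bond orders: on average the two forming bonds have come 39% of their way at the transition state (early under 40%, late over 60%), which makes it early; the place on the way, in per cent of the stretch, is a second measure.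

Which of the two new bonds has come further at the transition state? C4-C2 is further along than O8-C7 at the transition state. Do C4-C2 and O8-C7 change together or one after the other? Along the path C4-C2 changes before O8-C7. The path runs in one stage.

Beyond the saddle point, C2 and C7 are again the atoms to look at, with C4 and O8 as their partners. 76% of the way along the stretch of the path in which the bonds change, the electronic energy at B3LYP-D3(BJ)/def2-SVP in the gas phase lies 7.4 kcal/mol above the complex of the two partners; C4-C2 measures 1.62 Å (bond order 0.89), O8-C7 measures 1.97 Å (0.55). The path goes on beyond the point at 76% of that stretch: the energy there is still 17.0 kcal/mol above the minimum at the product end of the path. For the whole step the calculation has a -9.6 kcal/mol reaction energy at B3LYP-D3(BJ)/def2-SVP in the gas phase, in electronic energy, between the minima at the two ends of the path.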